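What barrier, what lengths of the two changing bonds and what position of the transition state belong to the step `COc1ccc([C@@H:1]([CH2:4][CH:5]=[CH2:7])[CH:3]=[CH2:9])cc1>>COc1ccc(/[CH:1]=[CH:3]/[CH2:9][CH2:7][CH:5]=[CH2:4])cc1`?

The forecaster could see the structures, the bonds that change, the level and the medium, and it could see no number of the calculation. The drawing shows that C1 bears a para-methoxyphenyl ring, a vinyl arm made of C3 and C9, and an allyl arm made of C4, C5 and C7. The bond C7-C9 forms between the two alkene ends, and C4-C1 breaks. C7-C5 and C3-C9 each drop to a single bond, while C1-C3 and C5-C4 each rise to a double bond. In the product the aromatic ring stands on the new double bond C1-C3, and the chain ends in the double bond C5-C4. The step drawn here, read from left to right, is a Cope rearrangement. The reacting atoms C1, C3, C9, C7, C5 and C4 form a ring of six atoms, and at the transition state they lie as a boat.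

The forecaster reasoned that the boat should suffer from repulsion between the central atoms C3 and C5 and lie above the chair alternative. The forecaster pictured two allyl fragments with partial radical character at their termini. The forecaster argued that the ring on C1 would stabilize that character and lower the barrier. The forecaster inferred that the methoxy group would help this conjugation. The forecaster concluded that the boat penalty should outweigh this lowering relative to a parent chair barrier. The forecaster expected an unsymmetrical transition state. The forecaster reasoned that the aryl group would favour a looser partner on its side, so C4-C1 should be stretched further than C7-C9. The forecaster judged the position on the path central, since bond lengths at the transition state should stay intermediate between reactant and product.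

The answer starts from the computed saddle point, which has a single imaginary frequency of 432i cm-1. Of the stretching of the two forming and breaking bonds in the imaginary mode, C7-C9 makes up 53%. Now the distances across the ring, beginning with the new bond. The optimised structure has C7-C9 measuring 1.55 Å at the product end of the path and C7-C9 measuring 2.35 Å at the transition state. The forecast of 2.20 Å for C7-C9 was 0.15 Å too short, which counts as a hit. The bond being broken is the next distance to ask about. Its path runs from C4-C1 measuring 1.56 Å at the reactant end of the path to C4-C1 measuring 2.28 Å at the transition state. The forecast of 2.35 Å for C4-C1 was 0.07 Å too long, which counts as a hit. C4-C1 at the transition state, 2.28 Å, is shorter than C7-C9, 2.35 Å. The forecast that C4-C1 would be stretched further than C7-C9 does not hold.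

The energy of the step comes next. Unless something else is named, barriers are counted from the reactant at its lowest located minimum and given in electronic energy, in the gas phase, at ωB97M-V/def2-TZVP//B3LYP-D3(BJ)/def2-SVP. The step as a whole carries a -3.5 kcal/mol reaction energy in electronic energy between the reactant and the product, each at its lowest located minimum at ωB97M-V/def2-TZVP//B3LYP-D3(BJ)/def2-SVP in the gas phase. For the climb to the saddle point the calculation gives a barrier that comes to 44.1 kcal/mol in electronic energy above the reactant at its lowest located minimum at ωB97M-V/def2-TZVP//B3LYP-D3(BJ)/def2-SVP in the gas phase. The blind forecast of 37.0 kcal/mol for the barrier in electronic energy above the reactant at its lowest located minimum at ωB97M-V/def2-TZVP//B3LYP-D3(BJ)/def2-SVP in the gas phase was 7.1 kcal/mol too low.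

The remaining part of the question is where the transition state sits on the path. For this, the bond orders are of Wiberg's kind, in the IAO basis and the charges are IAO charges, at B3LYP-D3(BJ)/def2-SVP. The two bonds that form and break show C7-C9 with a bond order of 0.32 at the transition state and C4-C1 with a bond order of 0.35. Two further ring bonds show C7-C5 with a bond order of 1.51 and C3-C9 with a bond order of 1.55. The two ring bonds that remain show C5-C4 with a bond order of 1.47 and C1-C3 with a bond order of 1.39. C7-C9 has made 32% of its change in bond order, and C4-C1 has made 63% of its change in bond order. Along the path C7-C9 lags behind C4-C1. The computed structure has a synchronicity of 0.68 at the transition state. The path runs in one stage. The two forming and breaking bonds have made 48% of their change in bond order on average at the transition state. The blind forecast that the transition state would be central holds: the saddle point is central.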